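`C[c:5]1[n:8][n:6][n:4](-c2ccccc2C2CC2)[n:2]1`

I start with what sits on the ring as drawn. The ring has five atoms: C5, N8, N6, N4 and N2. C5 carries a methyl group. N4 carries an aryl ring, and that aryl ring has a cyclopropyl group at the ortho position. N2, N6 and N8 carry no group at all. N2 stands between C5 and N4.

Here is the reaction: `C[c:5]1[n:8][n:6][n:4](-c2ccccc2C2CC2)[n:2]1>>C[C:5]#[N+:2][N-:4]c1ccccc1C1CC1.[N:8]#[N:6]`.

The step drawn here, read from left to right, is a loss of dinitrogen from a 2-substituted tetrazole to a nitrile imine.

Two bonds break: C5-N8 and N4-N6. C5 and N4 both stay bonded to N2, so a chain of three atoms remains. N6 and N8 leave together as dinitrogen.

What should I expect from these structures? The forecaster reasoned that the ring would have to be given up before the triple bond of dinitrogen is gained. It reasoned that the dipole left behind would be a high-energy species too. It expected a demanding climb. The forecaster mistakenly judged C5-N8 to be the weaker of the two bonds; in such a tetrazole the nitrogen-nitrogen bond, N4-N6, is the weaker. It expected C5-N8 to lengthen first. It thought that N4-N6 would lag, in the mistaken belief that conjugation with the aryl ring would hold N6 tightly to N4; such conjugation draws on the lone pair of N4 and, if anything, loosens that bond. It thought that the methyl group on C5 would favour early loosening of C5-N8. It expected both bonds to break through a single transition state in one stage. It reasoned that the step would be strongly endothermic, and it expected a late transition state.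

Now the path. The level is B3LYP-D3(BJ)/def2-SVP in the gas phase, the energies are given in electronic energy and a barrier is counted from the minimum at the reactant end of the path, unless something else is named. Bond orders are Wiberg bond orders in the IAO basis and charges are IAO charges.

I look at C5-N8 and N4-N6. In the calculation, the point at 26% of the stretch of the path in which the bonds change has an electronic energy at B3LYP-D3(BJ)/def2-SVP in the gas phase of 24.7 kcal/mol above the minimum at the reactant end of the path, with 1.40 Å for C5-N8 (bond order 1.14), 1.83 Å for N4-N6 (0.72).

Where does the transition state lie? The transition state is reached at 60% of the stretch of the path in which the bonds change. The blind forecast that the transition state would be late holds: the two breaking bonds have made 68% of their change in bond order at the transition state, on average: by that measure (under 40% early, over 60% late) it is late; where it lies on the way, in per cent of the stretch, is another measure.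

How high is the top of the path? The calculation gives a barrier that comes to 44.5 kcal/mol above the minimum at the reactant end of the path, in electronic energy at ωB97M-V/def2-TZVP//B3LYP-D3(BJ)/def2-SVP in the gas phase. Beside it stands a barrier that comes to 36.0 kcal/mol above the minimum at the reactant end of the path, in electronic energy at B3LYP-D3(BJ)/def2-SVP in the gas phase. The blind forecast of 41.0 kcal/mol for the barrier in electronic energy above the minimum at the reactant end of the path at B3LYP-D3(BJ)/def2-SVP in the gas phase was 5.0 kcal/mol too high.

Do the two bonds change together or one after the other? The blind forecast that C5-N8 would change before N4-N6 along the path does not hold: along the path N4-N6 changes before C5-N8. I pin that down with two marks. N4-N6 has made half of its change by 31% of the stretch of the path in which the bonds change, and C5-N8 has made half of its change by 55% of that stretch. The blind forecast that the path would run in one stage holds: along the path the bonds change in one stage.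

Back to C5-N8 and N4-N6. Then the point at 100% of the stretch of the path in which the bonds change has an electronic energy at B3LYP-D3(BJ)/def2-SVP in the gas phase of 23.1 kcal/mol above the minimum at the reactant end of the path, with 2.44 Å for C5-N8 (bond order 0.07), 2.52 Å for N4-N6 (0.07).

The point at 100% of that stretch is not the path's end: its energy stands 7.5 kcal/mol above the minimum at the product end of the path. Last comes a reaction energy that comes to 15.6 kcal/mol between the minima at the two ends of the path, in electronic energy at B3LYP-D3(BJ)/def2-SVP in the gas phase.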